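Start with the drawing, the one thing here that asks for no trust: `[CH2:1]=[S+:4][O-:5].C[C:2](C)=[CH:7]C(F)(F)F>>C[C:2]1(C)[O:5][S:4][CH2:1][C@@H:7]1C(F)(F)F`. In the sulfine, C1 is a methylene end double-bonded to S4, and O5 stands on S4; S4 carries the formal positive charge and O5 the formal negative one. In the alkene, C2 bears two methyl groups, while C7 bears one hydrogen and the trifluoromethyl group. C1-C7 forms and O5-C2 forms. C1-S4 drops to a single bond, and C7-C2 drops to a single bond. The product is a ring of five atoms: C2, O5, S4, C1 and C7. The step drawn here, read from left to right, is a 1,3-dipolar cycloaddition of a sulfine (a thiocarbonyl oxide) to an alkene.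

What has to be known about the structures behind any energy? The saddle point and the minima on both sides were optimised at B3LYP-D3(BJ)/def2-SVP, and every other level named here is a single point on those geometries. At the saddle point the reacting atoms form a ring of five atoms, and the arrangement is endo, with the trifluoromethyl group as the reference group. Two questions stay open. How high is the barrier at each level, and how far does each value stand from the one at the level of the geometry?

The level is B3LYP-D3(BJ)/def2-SVP in the gas phase and the energies are given in electronic energy, unless something else is named; a barrier is counted from the separated molecules. The starting value is a barrier in electronic energy above the separated molecules at B3LYP-D3(BJ)/def2-SVP in the gas phase that comes to 5.7 kcal/mol. What do the same geometries give elsewhere? The calculation arrives at a barrier in electronic energy above the separated molecules at B3LYP/6-31G(d)//B3LYP-D3(BJ)/def2-SVP in the gas phase that comes to 15.2 kcal/mol. Next stands a barrier in electronic energy above the separated molecules at B3LYP/def2-SVP//B3LYP-D3(BJ)/def2-SVP in the gas phase that comes to 14.6 kcal/mol. The step then shows a barrier in electronic energy above the separated molecules at PBE0-D3(BJ)/def2-SVP//B3LYP-D3(BJ)/def2-SVP in the gas phase that comes to 5.8 kcal/mol. The next entry is a barrier in electronic energy above the separated molecules at ωB97X-D/6-311+G(d,p)//B3LYP-D3(BJ)/def2-SVP in the gas phase that comes to 13.9 kcal/mol. The last one is a barrier in electronic energy above the separated molecules at ωB97X-D/def2-TZVP//B3LYP-D3(BJ)/def2-SVP in the gas phase that comes to 20.2 kcal/mol.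

Now the other end of the path: what energy separates the two sides of the reaction? The sceptic's first figure is a reaction energy of -48.2 kcal/mol in electronic energy between the separate, relaxed molecules of the two sides at B3LYP-D3(BJ)/def2-SVP in the gas phase. The same structures yield a reaction energy of -39.1 kcal/mol in electronic energy between the separate, relaxed molecules of the two sides at B3LYP/6-31G(d)//B3LYP-D3(BJ)/def2-SVP in the gas phase, and then a reaction energy of -40.1 kcal/mol in electronic energy between the separate, relaxed molecules of the two sides at B3LYP/def2-SVP//B3LYP-D3(BJ)/def2-SVP in the gas phase. The step also carries a reaction energy of -55.2 kcal/mol in electronic energy between the separate, relaxed molecules of the two sides at PBE0-D3(BJ)/def2-SVP//B3LYP-D3(BJ)/def2-SVP in the gas phase. The remaining pair is a reaction energy of -46.1 kcal/mol in electronic energy between the separate, relaxed molecules of the two sides at ωB97X-D/6-311+G(d,p)//B3LYP-D3(BJ)/def2-SVP in the gas phase, and a reaction energy of -34.5 kcal/mol in electronic energy between the separate, relaxed molecules of the two sides at ωB97X-D/def2-TZVP//B3LYP-D3(BJ)/def2-SVP in the gas phase.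

How large is each gap to the level of the geometry, taken in the same order? Set against B3LYP-D3(BJ)/def2-SVP, B3LYP/6-31G(d)//B3LYP-D3(BJ)/def2-SVP raises the barrier, counted from the separated molecules, by 9.5 kcal/mol, both in electronic energy in the gas phase. What does the dispersion term contribute by itself? At B3LYP-D3(BJ)/def2-SVP, in electronic energy, the D3(BJ) dispersion term lowers the barrier, counted from the separated molecules, by 8.9 kcal/mol. And what of the remaining levels, one at a time? Set against B3LYP-D3(BJ)/def2-SVP, PBE0-D3(BJ)/def2-SVP//B3LYP-D3(BJ)/def2-SVP moves the barrier, counted from the separated molecules, by 0.1 kcal/mol, which counts as about the same, both in electronic energy in the gas phase. Set against B3LYP-D3(BJ)/def2-SVP, ωB97X-D/6-311+G(d,p)//B3LYP-D3(BJ)/def2-SVP raises the barrier, counted from the separated molecules, by 8.3 kcal/mol, both in electronic energy in the gas phase. Set against B3LYP-D3(BJ)/def2-SVP, ωB97X-D/def2-TZVP//B3LYP-D3(BJ)/def2-SVP raises the barrier, counted from the separated molecules, by 14.5 kcal/mol, both in electronic energy in the gas phase.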